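`C[C-:4](C)[NH+:7]=[CH2:2].[CH4:8]`

Question: what does exchanging a methyl group on C4 for an isopropenyl group do to the barrier and to the transition state when methane adds across C2 and C4?

Answer: in the methyl member, `[CH2:2]=[NH+:7][C-:4](C)C`, C4 carries a formal negative charge and two methyl groups. In the isopropenyl member, `[CH2:2]=[NH+:7][C-:4](C)C(=C)C`, C4 carries one methyl group and the isopropenyl group. C4 is bonded to N7, which bears a formal positive charge and a double bond to C2, a methylene end. Methane brings C8 and H8. C4-H8 forms, C2-C8 forms and C8-H8 breaks, and the reacting atoms form a ring of five atoms at the transition state. The changed group therefore sits directly on an atom that forms a new bond.

From the structures one would expect the isopropenyl group to conjugate with C4 and spread the negative charge onto its terminal alkene carbon. The forecaster reasoned that this delocalization would lower the energy of the reactant and reduce the charge density at C4. It expected more energy to be needed to pyramidalize C4 and localize its pair for the bond to H8. The forecaster reasoned that the conjugation would be lost on the way to the product, with part of that loss paid at the transition state. The forecaster mistook the methyl member for a plain carbanion with a localized, strongly basic pair, though in this azomethine ylide the pair on C4 is delocalized across N7 to C2. The forecaster expected the methyl member to have the lower barrier, and it guessed the size of the gap.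

Energies are given in electronic energy at ωB97M-V/def2-TZVP//B3LYP-D3(BJ)/def2-SVP in the gas phase, unless something else is named, and a barrier is counted from the complex of the two partners. The blind forecast that the methyl member would have the lower barrier holds: the barrier in electronic energy above the complex of the two partners at ωB97M-V/def2-TZVP//B3LYP-D3(BJ)/def2-SVP in the gas phase for the methyl member, 40.9 kcal/mol, is lower than that for the isopropenyl member, 46.2 kcal/mol. On the margin, the blind forecast of 3.0 kcal/mol for the gap by which the methyl member would lie below the other, both barriers taken in electronic energy above the complex of the two partners at ωB97M-V/def2-TZVP//B3LYP-D3(BJ)/def2-SVP in the gas phase, came out 2.3 kcal/mol too small. Read from one member to the other, the barrier in electronic energy above the complex of the two partners at ωB97M-V/def2-TZVP//B3LYP-D3(BJ)/def2-SVP in the gas phase of the isopropenyl member lies 5.3 kcal/mol above that of the methyl member. On the same structures the calculation also gives a barrier of 40.1 kcal/mol in electronic energy above the complex of the two partners at B3LYP-D3(BJ)/def2-SVP in the gas phase for the methyl member. The other member shows a barrier of 47.3 kcal/mol in electronic energy above the complex of the two partners at B3LYP-D3(BJ)/def2-SVP in the gas phase for the isopropenyl member.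

Now each transition state. For what follows, bond orders are Wiberg bond orders in the IAO basis and charges are IAO charges, at B3LYP-D3(BJ)/def2-SVP. The transition state is central in both members. The optimised structures have C4-H8 at 1.33 Å and C2-C8 at 2.54 Å and C8-H8 at 1.49 Å at the transition state of the methyl member, and then C4-H8 at 1.35 Å and C2-C8 at 2.42 Å and C8-H8 at 1.47 Å at the transition state of the isopropenyl member. The change sits on C4, and the question starts at that atom and at the hydrogen passing to it: the two members are about the same in the C4-H8 distance, the C8-H8 distance, the charge on C4, the charge on H8 and the charge on C8, all at the transition state.

C2 lies across N7 from the changed group, and the bond forming there is the next to examine. In the calculation, C2-C8 at the transition state of the methyl member, 2.54 Å, is longer than that bond at the transition state of the isopropenyl member, 2.42 Å. The same carbon carries a charge as well: the charge on C2 at the transition state of the methyl member, -0.22 e, is more negative than that at the transition state of the isopropenyl member, -0.19 e. Within one member the two forming bonds can be set against each other: at the transition state of the methyl member, C4-H8 is further along than C2-C8. At the end of the path, the reaction energy in electronic energy between the minima at the two ends of the path at ωB97M-V/def2-TZVP//B3LYP-D3(BJ)/def2-SVP in the gas phase for the isopropenyl member, -35.5 kcal/mol, is higher than that for the methyl member, -45.2 kcal/mol.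

Which way does the C2-C8 distance at the transition state go with the barrier in this pair?

In this pair the lower barrier in electronic energy above the complex of the two partners at ωB97M-V/def2-TZVP//B3LYP-D3(BJ)/def2-SVP in the gas phase goes with the longer C2-C8 distance at the transition state.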